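The forecaster could see the drawn structures, the list of bonds that change, and the method to be used; it could see no energy, no length and no charge. The starting material is `C[C@H:9]1[CH2:5][NH:1]C1=O`, a four-membered ring holding an amide, with a methyl group on C9. The ring carbon C5 lies between C9 and N1 and carries H5. In the product `[CH-:5]=[NH+:1]C(=O)[CH2:9]C` the ring is gone. C9-C5 breaks, C5-H5 breaks, and C9-H5 forms, so C9 ends as an ordinary saturated carbon next to the carbonyl group. C5 is left with one hydrogen and its bond to N1, drawn with a formal negative charge on carbon and a positive one on nitrogen.

The forecaster reasoned that the product is a carbene-like carbon propped up only by the nitrogen lone pair, and that the step should therefore cost a great deal of energy overall. It argued that a product lying so high above the starting material should give a transition state that looks like the product. From this the forecaster expected C9-C5 to be past the midpoint of breaking, and it expected H5 to be past the midpoint of its transfer, with C5-H5 stretched beyond a normal bond. The forecaster pictured the hydrogen bridging a stretched carbon-carbon bond and thought this geometry would be awkward to reach from the ring. For the barrier it reasoned from the cost of splitting a carbon-carbon bond plus the cost of the carbene-like centre, and it expected ring opening and nitrogen donation to give some of that back.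

Now the computed geometry. The ring bond starts with C9-C5 at 1.56 Å at the reactant end of the path, and the optimised saddle point has C9-C5 at 2.22 Å at the transition state. On this distance, the forecast of 2.05 Å for C9-C5 came out 0.17 Å too short. The bond from C5 to the moving hydrogen begins with C5-H5 at 1.10 Å at the reactant end of the path and reaches C5-H5 at 1.43 Å at the transition state. The forecast of 1.32 Å for C5-H5 came out 0.11 Å too short, which counts as a hit. On the receiving side the calculation finds C9-H5 at 1.23 Å, against C9-H5 at 1.10 Å at the product end of the path.

How far have the bonds come at that point? A word on definitions: the charges are IAO charges and the bond orders are of Wiberg's kind, in the IAO basis, at B3LYP-D3(BJ)/def2-SVP. By that count, on average the three forming and breaking bonds stand at 62% of their change in bond order at the transition state, and the structure shows a synchronicity of 0.99 at the transition state. For the bond to nitrogen the analysis gives a bond order of 1.07 for C5-N1 at the transition state. As to where the saddle point lies, the blind forecast that the transition state would be late holds: this is a late transition state.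

What remains is the height of the climb. For the energies, energies are given in electronic energy at ωB97M-V/def2-TZVP//B3LYP-D3(BJ)/def2-SVP in the gas phase, unless something else is named, and a barrier is counted from the minimum at the reactant end of the path. The product end comes with a reaction energy in electronic energy between the minima at the two ends of the path at ωB97M-V/def2-TZVP//B3LYP-D3(BJ)/def2-SVP in the gas phase that comes to 42.5 kcal/mol. The climb itself comes out as an 86.0 kcal/mol barrier in electronic energy above the minimum at the reactant end of the path at ωB97M-V/def2-TZVP//B3LYP-D3(BJ)/def2-SVP in the gas phase. Set against that figure, the blind forecast of 78.0 kcal/mol for the barrier in electronic energy above the minimum at the reactant end of the path at ωB97M-V/def2-TZVP//B3LYP-D3(BJ)/def2-SVP in the gas phase came out 8.0 kcal/mol too low.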